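I start with what is drawn: `CCC/[CH:1]=[CH:6]/[CH2:7][Se@@:4](C)=[O:2]>>CCC[C@H:1]([CH:6]=[CH2:7])[O:2][Se:4]C`. C1 carries a propyl chain and one hydrogen. C6 sits next to it and carries only a hydrogen. C7 is a methylene end, joined to selenium. Se4 carries a methyl group and O2. The methyl group on selenium and the propyl chain stay in place.

Which bonds must change? C1-O2 forms. C7-Se4 breaks. C1-C6 drops to a single bond. C6-C7 rises to a double bond. Se4-O2 drops to a single bond. At the transition state the reacting atoms O2, Se4, C7, C6 and C1 form a ring of five atoms.

The step drawn here, read from left to right, is a [2,3]-sigmatropic rearrangement of an allylic sulfoxide or selenoxide (the Mislow-Evans type).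

What might this cost? The forecaster reasoned that the weak bond from selenium to C7 would break easily. It reasoned that the polarized selenium-oxygen bond would offer a nucleophilic oxygen placed to attack C1. The forecaster expected little charge separation, so the step should be easy. The forecaster thought that turning a trans disubstituted alkene into a terminal vinyl group would cost some alkene stabilization. It reasoned that trading a weak selenium-oxygen double bond for a strong carbon-oxygen single bond should still leave the step downhill.

I need a convention before I place any energy. Unless something else is named, barriers are counted from the reactant at its lowest located minimum and given in electronic energy, in the gas phase, at ωB97M-V/def2-TZVP//B3LYP-D3(BJ)/def2-SVP.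

I begin with the bare saddle point, and the calculation gives an 18.0 kcal/mol barrier at ωB97M-V/def2-TZVP//B3LYP-D3(BJ)/def2-SVP in the gas phase, in electronic energy, above the reactant at its lowest located minimum. The blind forecast of 13.0 kcal/mol for the barrier in electronic energy above the reactant at its lowest located minimum at ωB97M-V/def2-TZVP//B3LYP-D3(BJ)/def2-SVP in the gas phase proved 5.0 kcal/mol too low.

I commit to that and go on to the next kind of energy. Zero-point energy brings a 17.0 kcal/mol barrier at ωB97M-V/def2-TZVP//B3LYP-D3(BJ)/def2-SVP in the gas phase, in electronic energy with zero-point energy, above the reactant at its lowest located minimum. Enthalpy comes next, with a 16.9 kcal/mol barrier at ωB97M-V/def2-TZVP//B3LYP-D3(BJ)/def2-SVP in the gas phase, in enthalpy, above the reactant at its lowest located minimum.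

The free energy of activation is the free energy of the saddle point minus that of the reactant, with thermal and entropy terms included.

For this step I write down a 16.6 kcal/mol barrier at ωB97M-V/def2-TZVP//B3LYP-D3(BJ)/def2-SVP in the gas phase, in free energy (harmonic, 1 atm), above the reactant at its lowest located minimum. Changing the standard state brings a 16.6 kcal/mol barrier at ωB97M-V/def2-TZVP//B3LYP-D3(BJ)/def2-SVP in the gas phase, in free energy (harmonic, 1 M), above the reactant at its lowest located minimum. Treating the low modes apart brings a 16.9 kcal/mol barrier at ωB97M-V/def2-TZVP//B3LYP-D3(BJ)/def2-SVP in the gas phase, in free energy (low modes after Grimme, 1 atm), above the reactant at its lowest located minimum. With both changes I have a 16.9 kcal/mol barrier at ωB97M-V/def2-TZVP//B3LYP-D3(BJ)/def2-SVP in the gas phase, in free energy (low modes after Grimme, 1 M), above the reactant at its lowest located minimum.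

Where does the step lead? I start with a reaction energy of -17.5 kcal/mol at B3LYP-D3(BJ)/def2-SVP in the gas phase, in electronic energy, between the minima at the two ends of the path. I then note a reaction energy of -14.0 kcal/mol at ωB97M-V/def2-TZVP//B3LYP-D3(BJ)/def2-SVP in the gas phase, in electronic energy, between the minima at the two ends of the path. I also note a reaction energy of -13.9 kcal/mol at ωB97M-V/def2-TZVP//B3LYP-D3(BJ)/def2-SVP in the gas phase, in electronic energy, between the reactant and the product, each at its lowest located minimum. The blind forecast of -9.0 kcal/mol for the reaction energy in electronic energy between the reactant and the product, each at its lowest located minimum at ωB97M-V/def2-TZVP//B3LYP-D3(BJ)/def2-SVP in the gas phase proved 4.9 kcal/mol too high.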